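`COc1ccccc1[N+:6]([CH-:2][C:3](OC)=[CH2:5])=[CH2:7]`

Nitrogen N6 carries a positive formal charge, a benzene ring with a methoxy group beside the point of attachment, and a double bond to the methylene carbon C7. Its third neighbour, C2, is a CH carbon with a negative formal charge. C2 is bonded to C3, which bears a second methoxy group and a double bond to the methylene carbon C5. The step as drawn is `COc1ccccc1[N+:6]([CH-:2][C:3](OC)=[CH2:5])=[CH2:7]>>COc1ccccc1[N:6]1[CH:2]=[C:3](OC)[CH2:5][CH2:7]1`.

As drawn, from left to right, this step is a 1,5-electrocyclisation of a C-vinyl azomethine ylide.

What changes across the arrow? C7-C5 is the new bond, and the two methylene ends are now joined. C2-C3 rises to a double bond. N6-C7 drops to a single bond, and C3-C5 drops to a single bond. Both formal charges are gone from the drawn product. Its ring has five members: N6, C2, C3, C5 and C7. The methoxy group stays on C3.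

The saddle point and the minima on both sides were optimised at B3LYP-D3(BJ)/def2-SVP, and every other level here is a single point on those geometries. How high is the barrier to joining C5 and C7 at the level of the geometry? And what does each single point give for this saddle point?

Energies are given in electronic energy at B3LYP-D3(BJ)/def2-SVP in the gas phase and a barrier is counted from the reactant at its lowest located minimum, unless something else is named. The calculation gives a barrier that comes to 11.1 kcal/mol above the reactant at its lowest located minimum, in electronic energy at B3LYP-D3(BJ)/def2-SVP in the gas phase. The first single point yields a barrier that comes to 10.9 kcal/mol above the reactant at its lowest located minimum, in electronic energy at M06-2X/6-311+G(d,p)//B3LYP-D3(BJ)/def2-SVP in the gas phase. The second has a barrier that comes to 10.3 kcal/mol above the reactant at its lowest located minimum, in electronic energy at PBE0-D3(BJ)/def2-SVP//B3LYP-D3(BJ)/def2-SVP in the gas phase. Third comes a barrier that comes to 10.3 kcal/mol above the reactant at its lowest located minimum, in electronic energy at PBE0-D3(BJ)/def2-TZVP//B3LYP-D3(BJ)/def2-SVP in the gas phase. The fourth single point closes the series with a barrier that comes to 11.0 kcal/mol above the reactant at its lowest located minimum, in electronic energy at ωB97X-D/def2-TZVP//B3LYP-D3(BJ)/def2-SVP in the gas phase.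

Which energy separates the two ends of the step at each level? The level of the geometry has a reaction energy that comes to -40.0 kcal/mol between the reactant and the product, each at its lowest located minimum, in electronic energy at B3LYP-D3(BJ)/def2-SVP in the gas phase. The first single point yields a reaction energy that comes to -44.6 kcal/mol between the reactant and the product, each at its lowest located minimum, in electronic energy at M06-2X/6-311+G(d,p)//B3LYP-D3(BJ)/def2-SVP in the gas phase. The second has a reaction energy that comes to -46.0 kcal/mol between the reactant and the product, each at its lowest located minimum, in electronic energy at PBE0-D3(BJ)/def2-SVP//B3LYP-D3(BJ)/def2-SVP in the gas phase. Third comes a reaction energy that comes to -43.4 kcal/mol between the reactant and the product, each at its lowest located minimum, in electronic energy at PBE0-D3(BJ)/def2-TZVP//B3LYP-D3(BJ)/def2-SVP in the gas phase. The fourth has a reaction energy that comes to -44.9 kcal/mol between the reactant and the product, each at its lowest located minimum, in electronic energy at ωB97X-D/def2-TZVP//B3LYP-D3(BJ)/def2-SVP in the gas phase.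

How far does each single-point barrier stand from the barrier at the level of the geometry? For the first single point, going from B3LYP-D3(BJ)/def2-SVP to M06-2X/6-311+G(d,p)//B3LYP-D3(BJ)/def2-SVP, in electronic energy in the gas phase, moves the barrier, counted from the reactant at its lowest located minimum, by 0.2 kcal/mol: the two values count as about the same. Turning to the second, going from B3LYP-D3(BJ)/def2-SVP to PBE0-D3(BJ)/def2-SVP//B3LYP-D3(BJ)/def2-SVP, in electronic energy in the gas phase, moves the barrier, counted from the reactant at its lowest located minimum, by 0.8 kcal/mol: the two values count as about the same. For the third, going from B3LYP-D3(BJ)/def2-SVP to PBE0-D3(BJ)/def2-TZVP//B3LYP-D3(BJ)/def2-SVP, in electronic energy in the gas phase, moves the barrier, counted from the reactant at its lowest located minimum, by 0.8 kcal/mol: the two values count as about the same. And for the fourth, going from B3LYP-D3(BJ)/def2-SVP to ωB97X-D/def2-TZVP//B3LYP-D3(BJ)/def2-SVP, in electronic energy in the gas phase, moves the barrier, counted from the reactant at its lowest located minimum, by 0.1 kcal/mol: the two values count as about the same.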